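Start with what the drawing can vouch for: `c1cc([C:9]([CH:10]=[C:5]=[O:6])=[O:7])ccn1.CS(=O)(=O)/[N:1]=[CH:2]/C>>CS(=O)(=O)[N:1]1[C:5](=[O:6])[CH:10]=[C:9](c2ccncc2)[O:7][C@@H:2]1C`. The ketene carbon C5 is joined to C10, and C10 is joined to C9. C9 bears the ketone oxygen O7 and a pyridine ring. The imine nitrogen N1 carries a methanesulfonyl group, and the imine carbon C2 carries a methyl group. Two bonds form, O7-C2 and C5-N1. The product holds a six-membered ring.

The step drawn here, read from left to right, is a [4+2] cycloaddition of an alpha-oxoketene with an imine to a 2,3-dihydro-1,3-oxazin-4-one.

Two things have to be known: how high the barrier stands and how much energy the step releases. What could the structures alone suggest? The forecaster reasoned that C5 would be strongly electrophilic. It reasoned that C5 would accept the lone pair of N1 in its in-plane orbital. The forecaster judged that the sulfonyl group would make N1 a weaker nucleophile. It reasoned that the same group would make C2 a better electrophile for O7. It expected a small distortion penalty for the ketene partner. For the energy released, the forecaster reasoned that two new sigma bonds would replace two pi bonds. It thought that the weak cumulated ketene pi bond would be one of them. It expected conjugation in the reactant to temper the gain.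

What exactly is being quoted? Unless something else is named, an energy here is an electronic energy at ωB97M-V/def2-TZVP on geometries from B3LYP-D3(BJ)/def2-SVP in the gas phase, and a barrier is counted from the separated molecules. On those terms the calculation arrives at a 3.6 kcal/mol barrier in electronic energy above the separated molecules at ωB97M-V/def2-TZVP//B3LYP-D3(BJ)/def2-SVP in the gas phase. The blind forecast of 11.0 kcal/mol for the barrier in electronic energy above the separated molecules at ωB97M-V/def2-TZVP//B3LYP-D3(BJ)/def2-SVP in the gas phase came out 7.4 kcal/mol too high.

Is that one number the barrier? The same saddle point can be quoted in several kinds of energy. What do the vibrations contribute? Next comes a 4.7 kcal/mol barrier in electronic energy with zero-point energy above the separated molecules at ωB97M-V/def2-TZVP//B3LYP-D3(BJ)/def2-SVP in the gas phase. What about enthalpy? The count then stands as a 4.4 kcal/mol barrier in enthalpy above the separated molecules at ωB97M-V/def2-TZVP//B3LYP-D3(BJ)/def2-SVP in the gas phase. And free energy? Here the calculation has a 17.7 kcal/mol barrier in free energy (harmonic, 1 atm) above the separated molecules at ωB97M-V/def2-TZVP//B3LYP-D3(BJ)/def2-SVP in the gas phase.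

How far can the soft vibrations be trusted as harmonic? The treatment of low modes after Grimme gives each vibration an entropy between that of a harmonic oscillator and that of a free rotor, closer to the rotor the softer the vibration, while zero-point energy and enthalpy stay harmonic. That treatment yields an 18.9 kcal/mol barrier in free energy (low modes after Grimme, 1 atm) above the separated molecules at ωB97M-V/def2-TZVP//B3LYP-D3(BJ)/def2-SVP in the gas phase. Does the standard state matter? The harmonic treatment offers a 15.8 kcal/mol barrier in free energy (harmonic, 1 M) above the separated molecules at ωB97M-V/def2-TZVP//B3LYP-D3(BJ)/def2-SVP in the gas phase. The low-mode treatment offers a 17.0 kcal/mol barrier in free energy (low modes after Grimme, 1 M) above the separated molecules at ωB97M-V/def2-TZVP//B3LYP-D3(BJ)/def2-SVP in the gas phase.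

From where is the climb counted? A second start yields a 13.6 kcal/mol barrier in electronic energy above the complex of the two partners at ωB97M-V/def2-TZVP//B3LYP-D3(BJ)/def2-SVP in the gas phase. The free-energy count from the same start is a 14.8 kcal/mol barrier in free energy (harmonic, 1 atm) above the complex of the two partners at ωB97M-V/def2-TZVP//B3LYP-D3(BJ)/def2-SVP in the gas phase. How far apart do the two zeros lie? Counted from the complex of the two partners the barrier in electronic energy at B3LYP-D3(BJ)/def2-SVP in the gas phase is 14.9 kcal/mol higher than counted from the separated molecules. Keep basis-set superposition in mind: with a double-zeta basis, partners that sit close use each other's basis functions, so the complex and the saddle point both come out a few kcal/mol too low relative to the separated molecules.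

Where does the step lead? The path shows a reaction energy in electronic energy between the minima at the two ends of the path at ωB97M-V/def2-TZVP//B3LYP-D3(BJ)/def2-SVP in the gas phase that comes to -23.5 kcal/mol. Its geometry level shows a reaction energy in electronic energy between the minima at the two ends of the path at B3LYP-D3(BJ)/def2-SVP in the gas phase that comes to -24.9 kcal/mol. The two sides show a reaction energy in electronic energy between the separate, relaxed molecules of the two sides at ωB97M-V/def2-TZVP//B3LYP-D3(BJ)/def2-SVP in the gas phase that comes to -33.7 kcal/mol. The blind forecast of -30.0 kcal/mol for the reaction energy in electronic energy between the separate, relaxed molecules of the two sides at ωB97M-V/def2-TZVP//B3LYP-D3(BJ)/def2-SVP in the gas phase came out 3.7 kcal/mol too high.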